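Take the step as drawn: `[CH:11](=[O:10])CN1N=C(C[C@@H]1c1ccccc1)c1ccc2c(cccc2)c1.[CH:3](/C)=[CH:6]\[N:9]1[C@H]([C:7](=O)[OH:5])CCC1>>[N+:9]1(=[CH:6]\[C@@H:3]([C@H:11](CN2N=C(C[C@@H]2c2ccccc2)c2ccc3c(c2)cccc3)[OH:10])C)/CCC[C@H]1[C:7](=O)[O-:5]`. What sits at the reacting atoms? In the substrate, C11 is an aldehyde carbon, double-bonded to O10 and joined to a methylene group on a ring nitrogen. In the propanal proline enamine, C3 carries a methyl group and is double-bonded to C6, and C6 is bonded to the ring nitrogen N9. The ring carbon next to N9 bears an acid group, with C7 as its carbon, and O5 of that group carries H5.

As drawn, the step is an addition of a proline enamine to an aldehyde.

Now compare the two sides. C11-C3 forms, O10-H5 forms and H5-O5 breaks. C6-C3 becomes single, N9-C6 turns into a double bond and O10-C11 becomes a single bond.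

How high is the barrier of this step? Which kind of energy does that number belong to, and from what zero do you count it? Let us agree on terms: counting starts at the separated molecules, in gas-phase electronic energy, if nothing else is said. The geometries and energies were obtained with OrbMol v2 (a neural network potential). On those terms you get a 2.9 kcal/mol barrier above the separated molecules, in electronic energy. The path started from one initial conformer.

What changes with the kind of energy? The treatment of low modes after Grimme places the entropy of each vibration between that of a harmonic oscillator and that of a free rotor, closer to the rotor the softer the vibration, while zero-point energy and enthalpy stay harmonic. The same saddle point now carries a 19.3 kcal/mol barrier above the isolated molecules, in free energy (low modes after Grimme, 298 K, 1 atm). Free energy instead of electronic energy raises the barrier measured from the isolated molecules by 16.4 kcal/mol.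

And the zero? Two partners offer two of them. The second zero gives an 11.8 kcal/mol barrier above the complex of both partners, in electronic energy. From the complex of the two partners the electronic barrier is 8.9 kcal/mol higher than from the separate molecules. In free energy, you read a 13.4 kcal/mol barrier above the partners' complex, in free energy.

Where does the step lead? The computation shows a -5.4 kcal/mol reaction energy from one end of the path to the other (a count that starts at the reactant complex), in electronic energy. The potential was trained to match ωB97M-V/def2-TZVPD. A fit to DFT on like steps lowered the energy of the saddle point by three tenths of a kcal/mol. Zero-point energy is missing from the electronic energies, while a hydrogen moves in this step.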